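`C1CC1[CH2:8][OH:9].C[C:7](C(F)(F)F)=[O:4]>>C1CC1[CH:8]=[O:9].C[C@H:7](C(F)(F)F)[OH:4]`

`COC[CH2:8][OH:9].C[C:7](C(F)(F)F)=[O:4]>>COC[CH:8]=[O:9].C[C@H:7](C(F)(F)F)[OH:4]`

As drawn, from left to right, either reaction is an uncatalysed transfer of two hydrogens from an alcohol to a carbonyl group. One group separates the two reactions: C8 carries a cyclopropyl ring in the cyclopropyl member and a methoxymethyl group in the methoxymethyl member. This group stands directly on C8, an atom that gives up a bond to hydrogen, and none of its own bonds changes as drawn. The alcohol of the cyclopropyl member is cyclopropylmethanol, with a three-membered carbon ring joined to C8 through one ring carbon. In the methoxymethyl member, C8 is joined to a methylene carbon, which is linked through an ether oxygen to a methyl group. In each alcohol, C8 also bears H8 and the hydroxyl group O9-H9. The partner in both members is trifluoroacetone, a ketone whose carbonyl carbon C7 bears a methyl group and a trifluoromethyl group and is double-bonded to O4. In both reactions, H8-C8 and O9-H9 break, while H8-C7 and H9-O4 form. C8-O9 rises to a double bond, and C7-O4 drops to a single bond. The cyclopropyl member gives cyclopropanecarbaldehyde, and the methoxymethyl member gives methoxyacetaldehyde. Each also gives a secondary alcohol in which C7 bears methyl, trifluoromethyl, the former H8 and the hydroxyl group O4-H9.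

At 1.0 kcal/mol or less a gap counts as too close to call; the kind of energy and the level stay the same throughout: electronic energy, at B3LYP-D3(BJ)/def2-SVP; both media use one set of geometries, optimised in the gas phase; a barrier means, for both members, the height above the separated molecules. For the cyclopropyl member the barrier in the gas phase is 15.7 kcal/mol, for the methoxymethyl member it is 20.2 kcal/mol: the cyclopropyl member has the lower barrier, by 4.5 kcal/mol. In a conductor-like polarizable continuum model of acetonitrile the calculation gives 17.4 kcal/mol for the cyclopropyl member and 22.2 kcal/mol for the methoxymethyl member; the cyclopropyl member's is the lower by 4.8 kcal/mol. Between the gas phase and the conductor-like model of acetonitrile the two barriers move by +1.7 kcal/mol (the cyclopropyl member) and +2.0 kcal/mol (the methoxymethyl member); the gap between the two, counted as the methoxymethyl member's barrier less the cyclopropyl member's, changes from +4.5 kcal/mol to +4.8 kcal/mol, by 0.3 kcal/mol. With 251 pairs of 227 reactions of this class counted, the sizes of the moves have these medians: 2.4 kcal/mol for a barrier, 0.4 kcal/mol for a gap; for eight of ten gaps the move is 0.9 kcal/mol or less; where the gap is called in the gas phase, in 135 pairs, the order holds in the conductor-like model of acetonitrile in 110, turns in none and is too close to call in 25; the count takes in this pair too. If a further pair of this class is in question, what the gap is in the gas phase serves as the estimate in the conductor-like model of acetonitrile, and eight of ten stay within 0.9 kcal/mol of that; the barriers themselves move at least twice as far: 2.4 kcal/mol in the median against 0.4 kcal/mol; none of these numbers says how accurate the continuum model is. With 0.3 kcal/mol, the move of this pair's gap lies within the allowance of 0.9 kcal/mol; and the order stands: the lower barrier is the cyclopropyl member's in the gas phase and in the conductor-like model of acetonitrile.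

How often such an estimate holds was counted on some computed cases of the class; for further cases it may hold less often.

Outside that comparison, on the same geometries, the more reliable ωB97M-V/def2-TZVP gives gas-phase barriers of 25.5 kcal/mol for the cyclopropyl member and 30.1 kcal/mol for the methoxymethyl member.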